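The problem as it is set. Take the step `C[C:5](=O)[C@H:3](C#N)[CH3:7]>>N#C[CH:3]=[CH2:7].C[CH:5]=O`. How high is the barrier above the reactant, and where between the two sides does the transition state stand?

The data set of Grambow, Pattanaik and Green reports no path followed down from this saddle point; it checked that the motion of the imaginary mode fits the bonds that change. The saddle point and the energies at B97-D3/def2-mSVP are the set's: electronic energies with zero-point energy in the gas phase, each side as the set optimised it, the molecules of a side together as one complex. Ours, at B3LYP-D3(BJ)/def2-SVP on the set's geometries, are the bond orders (Wiberg, IAO basis), the IAO charges and any energy named at that level.

I read the structures. In the reactant C3 carries the cyano group, the methyl carbon C7 and the carbonyl carbon C5. On the product side there are two molecules, an alkene with the cyano group and an aldehyde. So C3-C5 breaks. C7-H7 breaks. C5-H7 forms. C7-C3 rises to a double bond. The hydrogen goes to the carbonyl carbon. I count the ring of reacting atoms: C7, C3, C5, H7. Four atoms.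

What kind of barrier goes with that? The forecaster reasoned that a hydrogen transfer in a ring of four atoms, coupled to the cleavage of a carbon-carbon bond, carries an intrinsic penalty. It reasoned that the cyano group would stabilise the emerging alkene, and that the carbonyl carbon would accept the hydrogen. The forecaster judged that none of this would remove the penalty, so the barrier should be very high.

Now the number. The calculation gives a barrier above the reactant that comes to 68.4 kcal/mol. On the barrier: the blind forecast of 72.0 kcal/mol for the barrier was 3.6 kcal/mol too high. For the two sides the calculation gives a reaction energy that comes to 20.3 kcal/mol. For the way back it gives a 48.1 kcal/mol reverse barrier above the products' complex.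

Next, the geometry at the saddle point. The forecaster expected the carbon-carbon bond to be substantially broken there. It expected the bond from the methyl carbon to the hydrogen to be stretched but partly bound.

I set the pictures side by side. The reactant has C3-C5 measuring 1.57 Å in the reactant and C7-H7 measuring 1.10 Å. The saddle point shows C5-H7 at 1.37 Å and C7-H7 at 1.35 Å and C3-C5 at 2.17 Å at the transition state. On the carbon-carbon bond: the forecast of 2.15 Å for C3-C5 was 0.02 Å too short, which counts as a hit. On the breaking bond to hydrogen: the forecast of 1.45 Å for C7-H7 was 0.10 Å too long, which counts as a hit.

How far has the bonding come? On the shares: on average the three forming and breaking bonds stand at 53% of their change in bond order. The calculation also gives a synchronicity of 0.92 at the transition state. On the position: the transition state is central.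

Answer: a barrier of 68.4 kcal/mol above the reactant at B97-D3/def2-mSVP; a central transition state.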